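How high is the barrier for this step, `C/[N:4]=[CH:3]/[CH:5]=[CH:1]\[O:9][C:6](=O)N1CCOCC1>>C[N:4](/[CH:3]=[CH:5]\[CH:1]=[O:9])[C:6](=O)N1CCOCC1`, and what does its transition state look like?

Start with what the forecaster could see and what it could not. It had the two structures, the list of bonds that change, the level, the medium and the question. It had no number from the calculation. So let us read the structures as it could. In the reactant, N4 carries a methyl group and is double-bonded to C3. C3 is joined by a single bond to C5, C5 is double-bonded to C1, and C1 is bonded to O9. O9 is bonded to the carbonyl carbon C6, and C6 also carries the nitrogen of the morpholine ring. In the product, C6 sits on N4 and O9 is the oxygen of an aldehyde. N4-C6 forms and O9-C6 breaks. C3-C5 and C1-O9 each rise to a double bond, while N4-C3 and C5-C1 each drop to a single bond.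

As drawn, from left to right, this step is a 1,5-shift of an acyl group from oxygen to nitrogen.

The forecaster reasoned that the lone pair of N4 would attack C6 as O9 departed. It thought that the morpholine nitrogen would make C6 a weak electrophile, and it judged that this would raise the barrier. It expected N4 to be a nucleophile of limited strength, and it reasoned that the chain would have to pucker for N4 to reach C6. The forecaster reasoned that the cyclic arrangement of the atoms would offset part of this cost. It concluded that these effects would fix the height of the barrier, and it guessed a figure for it. For the saddle point, the forecaster pictured C6 as roughly tetrahedral. It expected the forming N4-C6 bond to be somewhat longer than the breaking O9-C6 bond, and it guessed a length for each. It reasoned that the product should be the stabler side, so the step should run downhill. It argued that a downhill step should have a transition state that is not late. The forecaster concluded from the partial progress of both bonds that the transition state would be central.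

Now to the calculation. The level is ωB97M-V/def2-TZVP//B3LYP-D3(BJ)/def2-SVP in the gas phase and the energies are given in electronic energy, unless something else is named; a barrier is counted from the reactant at its lowest located minimum. For this shift it gives a barrier of 20.4 kcal/mol in electronic energy above the reactant at its lowest located minimum at ωB97M-V/def2-TZVP//B3LYP-D3(BJ)/def2-SVP in the gas phase. The blind forecast of 24.0 kcal/mol for the barrier in electronic energy above the reactant at its lowest located minimum at ωB97M-V/def2-TZVP//B3LYP-D3(BJ)/def2-SVP in the gas phase was 3.6 kcal/mol too high. For the whole step the balance is a -2.2 kcal/mol reaction energy in electronic energy between the separate, relaxed molecules of the two sides at ωB97M-V/def2-TZVP//B3LYP-D3(BJ)/def2-SVP in the gas phase. The path runs in one stage.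

Next, the geometry of the saddle point, beginning with the new bond. The product end of the path has N4-C6 at 1.46 Å at the product end of the path, and the optimised transition state has N4-C6 at 1.86 Å at the transition state. The forecast of 1.95 Å for N4-C6 was 0.09 Å too long, which counts as a hit.

Then the bond that is being given up. The path starts from O9-C6 at 1.39 Å at the reactant end of the path, and the optimised transition state has O9-C6 at 1.56 Å at the transition state. The forecast of 1.80 Å for O9-C6 was 0.24 Å too long.

What of the look of the transition state as a whole? By bond order is meant the Wiberg bond order in the IAO basis, by charge the IAO charge, at B3LYP-D3(BJ)/def2-SVP. The migrating carbon is held at the saddle point by a bond order of 0.43 for N4-C6 at the transition state and a bond order of 0.66 for O9-C6. Along the chain there are a bond order of 1.21 for C3-C5 and a bond order of 1.24 for C1-O9. The same chain has a bond order of 1.67 for N4-C3 and a bond order of 1.58 for C5-C1.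

Charges can be set side by side for the three atoms at the centre of the shift. For the attacking nitrogen, the reactant has a charge of -0.28 e on N4 at the reactant end of the path, and the saddle point has a charge of -0.18 e on N4 at the transition state. For the departing oxygen, the reactant has a charge of -0.33 e on O9 at the reactant end of the path, and the saddle point has a charge of -0.36 e on O9 at the transition state. For the migrating carbon, the reactant has a charge of 0.58 e on C6 at the reactant end of the path, and the saddle point has a charge of 0.56 e on C6 at the transition state.

How far along the way have the two main bonds come? N4-C6 has covered 46% of the way to its product bond order, and O9-C6 has covered 29% of the way to its product bond order. The two forming and breaking bonds have made 38% of their change in bond order on average, with a synchronicity of 0.78 at the transition state. The blind forecast that the transition state would be central does not hold: the transition state is early.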